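Start with the anion as drawn, `C[C:7](=O)[O:9][N-:1][C:8](=[O:2])[C:5]1(C2CC2)CCC1`. The negative charge sits on N1, and N1 has two neighbours. One is O9, the oxygen that carries an acetyl group through C7. The other is C8, a carbonyl carbon whose oxygen is O2. C8 is attached to C5, a ring carbon with no hydrogen, which also bears a cyclopropyl group. The ring around this carbon has four members.

The whole step is drawn as `C[C:7](=O)[O:9][N-:1][C:8](=[O:2])[C:5]1(C2CC2)CCC1>>C[C:7](=O)[O-:9].C1C[C:5](C2CC2)([N:1]=[C:8]=[O:2])C1`. The step drawn here, read from left to right, is a Lossen rearrangement of an O-acyl hydroxamate anion to an isocyanate and a carboxylate ion. Of the drawn bonds, C5-N1 forms, while C5-C8 and N1-O9 break. C8-N1 rises to a double bond. The two products are the acetate ion `CC(=O)[O-]` and the isocyanate `O=C=NC1(C2CC2)CCC1`, in which the ring carbon now stands on nitrogen.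

For a chemist planning this step, three things are open. How high is the saddle point? From which point on the path is that height counted? And how far does the figure move when the method or the surrounding medium changes?

For all of this, unless the sentence names something else, read every energy as electronic energy at ωB97M-V/def2-TZVP on geometries from B3LYP-D3(BJ)/ma-def2-SVP (with p functions on hydrogen) in a conductor-like polarizable continuum model of water and every barrier as measured from the reactant at its lowest located minimum; the geometries were optimised in that medium too. The calculation gives the step a barrier of 29.0 kcal/mol above the reactant at its lowest located minimum, in electronic energy at ωB97M-V/def2-TZVP//B3LYP-D3(BJ)/ma-def2-SVP (with p functions on hydrogen) in a conductor-like polarizable continuum model of water. A second starting point is the minimum at the reactant end of the path. The step also has a barrier of 29.0 kcal/mol above the minimum at the reactant end of the path, in electronic energy at ωB97M-V/def2-TZVP//B3LYP-D3(BJ)/ma-def2-SVP (with p functions on hydrogen) in a conductor-like polarizable continuum model of water.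

Next, the same structures go through other methods. On the geometries optimised at B3LYP-D3(BJ)/ma-def2-SVP (with p functions on hydrogen), the saddle point's and those of the minima on both sides, the barrier in electronic energy above the reactant at its lowest located minimum in a conductor-like polarizable continuum model of water comes to 24.9 kcal/mol at B3LYP-D3(BJ)/ma-def2-SVP (with p functions on hydrogen), 22.2 kcal/mol at B3LYP-D3(BJ)/def2-TZVP, 29.9 kcal/mol at M06-2X/def2-TZVP and 29.0 kcal/mol at ωB97M-V/def2-TZVP.

Last comes the surrounding medium, tried in three settings. In the first setting, the barrier, counted from the reactant at its lowest located minimum, falls by 3.0 kcal/mol on the way from the gas phase into a conductor-like polarizable continuum model of dichloromethane, at B3LYP-D3(BJ)/ma-def2-SVP (with p functions on hydrogen), both on the geometries optimised in a conductor-like polarizable continuum model of water, in electronic energy. In the second, the barrier, counted from the reactant at its lowest located minimum, falls by 3.5 kcal/mol on the way from the gas phase into a conductor-like polarizable continuum model of acetonitrile, at B3LYP-D3(BJ)/ma-def2-SVP (with p functions on hydrogen), both on the geometries optimised in a conductor-like polarizable continuum model of water, in electronic energy. In the third, the barrier, counted from the reactant at its lowest located minimum, falls by 3.6 kcal/mol on the way from the gas phase into a conductor-like polarizable continuum model of water, at B3LYP-D3(BJ)/ma-def2-SVP (with p functions on hydrogen), both on the geometries optimised in a conductor-like polarizable continuum model of water, in electronic energy.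

Where does the step lead? The step ends at a reaction energy of -39.1 kcal/mol between the minima at the two ends of the path, in electronic energy at B3LYP-D3(BJ)/ma-def2-SVP (with p functions on hydrogen) in a conductor-like polarizable continuum model of water. The path closes with a reaction energy of -33.2 kcal/mol between the minima at the two ends of the path, in electronic energy at ωB97M-V/def2-TZVP//B3LYP-D3(BJ)/ma-def2-SVP (with p functions on hydrogen) in a conductor-like polarizable continuum model of water.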